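How far along its path does the saddle point of this step lie, and does it stand with the other steps of its kind?

Good question, and we can take it slowly. Begin at the reactant end of the path, before any bond has started to change, with the reaction as drawn: `COc1ccc([C:2]#[N+:3][CH2-:1])cc1.FC(F)C[C:7]#[CH:8]>>COc1ccc([C:2]2=[N:3][CH2:1][CH:8]=[C:7]2CC(F)F)cc1`. As drawn, from left to right, this step is a 1,3-dipolar cycloaddition of a nitrile ylide to an alkyne.

Take the nitrile ylide on its own, `[CH2-:1][N+:3]#[C:2]c1ccc(OC)cc1`. Its reacting chain runs C2, N3, C1. N3 carries a formal positive charge and C1 a formal negative charge. C1 is a methylene end, with two hydrogens and N3 as its only neighbours. C2 stands at the other end of the chain, triple-bonded to N3 as drawn, and it carries a benzene ring. That ring has a methoxy group para to C2.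

Now the alkyne, `[CH:8]#[C:7]CC(F)F`. Its triple bond joins C7 and C8. C8 is the terminal carbon and bears one hydrogen. C7 is the inner carbon and bears a methylene group, and that methylene group carries a difluoromethyl group, so both fluorine atoms sit on the second carbon out from C7.

Which bonds must change? Line the two molecules up as the labels do. C2-C7 forms, joining the carbon with the benzene ring to the carbon with the side chain. C1-C8 forms, joining the methylene end to the terminal carbon. These are the two new bonds of the step, and nothing breaks as drawn. C7-C8, drawn triple in the alkyne, is drawn double in the product, and so is C2-N3, drawn triple in the ylide.

The product is `COc1ccc([C:2]2=[N:3][CH2:1][CH:8]=[C:7]2CC(F)F)cc1`. It holds a five-membered ring with one nitrogen in it. Going round that ring you pass C2, N3, C1, C8 and C7, and then come back to C2. The formal charges of the ylide are gone from this drawing. C2 keeps its benzene ring with the methoxy group, C7 keeps its side chain with the two fluorines, and these two substituted carbons are now neighbours. C8 keeps its hydrogen, and C1 keeps its two hydrogens.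

Counted from the complex of the two partners, the energies are electronic, at B3LYP-D3(BJ)/def2-SVP in the gas phase; how far a bond has come is measured by the share made of its change in Wiberg bond order from end to end of the path. The step has a barrier of 11.6 kcal/mol and a reaction energy of -84.9 kcal/mol. The saddle point has C2-C7 at 2.49 Å (bond order 0.20) and C1-C8 at 2.43 Å (bond order 0.22). 20%: so far, on the mean, the two forming bonds have come at the saddle point; over 207 steps of the class, computed alike, the median is 19%, and the middle eight tenths run from 16% to 20%: this step lies at the upper edge of that span, within a point of its end. Of these steps the half with a reaction energy of -86.8 kcal/mol or under has its saddle points at a median of 18%, the other half at 19%: within a point of each other: in this class the two halves do not part; this step is of the less downhill half. Over 167 classes computed alike the classes' saddle points lie at a median of 26% in the most downhill third of the classes, by their median reaction energies (-107.9 kcal/mol to -35.0 kcal/mol), of 39% in the middle third and of 51% in the third at the uphill end (-7.8 kcal/mol to +38.4 kcal/mol); this step's class, at -86.8 kcal/mol, stands in the first third; for related steps textbooks know this direction, the more downhill the earlier the saddle point, as the Hammond postulate. Eight of ten or more of the steps of this step's class keep within 3 points of its median; allow for as much on a next step of the class.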